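Bonds to make and break, read off the drawing: `C1CC[CH:1]=[C:8]([CH:4]=[CH2:7])C1.c1ccc([CH:9]=[S:5])cc1>>c1ccc([C@@H:9]2[CH2:7][CH:4]=[C:8]3CCCC[C@H:1]3[S:5]2)cc1`.

The step drawn here, read from left to right, is a hetero-Diels-Alder reaction of a diene with a thiocarbonyl compound.

Two bonds form: C7-C9 and C1-S5. No atom leaves and no bond is cut outright. The diene `[CH2:7]=[CH:4][C:8]1=[CH:1]CCCC1` is vinylcyclohexene, a six-membered carbocycle with one ring double bond, C8-C1, and a vinyl group on C8 whose own double bond is C7-C4. The second molecule, `[S:5]=[CH:9]c1ccccc1`, is thiobenzaldehyde, and its reacting double bond is C9-S5. C9 carries the phenyl group and one hydrogen; S5 carries no substituent. At the ends of the diene, C1 is a ring carbon bearing one hydrogen and C7 is a terminal methylene. On the product side, C7-C4 drops to a single bond, C8-C1 drops to a single bond and C9-S5 drops to a single bond, while C4-C8 rises to a double bond. The product `[CH:4]1=[C:8]2CCCC[C@H:1]2[S:5][C@H:9](c2ccccc2)[CH2:7]1` is a bicyclic sulfide: S5, C9, C7, C4, C8 and C1 make up a new six-membered ring, which shares C8-C1 with the original carbocycle. C8 is the ring-fusion carbon that now holds the double bond to C4, and C1, the other fusion carbon, now holds the sulfur. C1 and C9 are stereocentres in the product, each drawn with a defined configuration.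

The class is one in which two molecules become one; the geometries, the harmonic frequencies and the energies all come from one level, B3LYP-D3(BJ)/def2-SVP in the gas phase; the two reaction energies told here are taken between the separate, relaxed molecules of the two sides, as the product side's energy less the reactant side's; each species counts as an ideal gas at 1 atm, 298.15 K; what is called the entropy term is minus the temperature times the change of entropy: plus where entropy is lost, minus where it is gained. A correction of +17.7 kcal/mol leads from this step's reaction energy of -35.6 kcal/mol in electronic energy to -17.9 kcal/mol in free energy. The entropy term alone comes to +14.6 kcal/mol: the product is one molecule where two moved and turned freely, and that motion is now vibration; zero-point energy and thermal enthalpy make up the other +3.1 kcal/mol of the correction. Over all 30,148 computed steps in which two molecules become one, whatever their class, none larger than 28 non-hydrogen atoms, the corrections have their median at +18.1 kcal/mol; +16.0 kcal/mol to +19.8 kcal/mol holds four in five; without a class to go by, the rule by the count of molecules gives the estimate: the electronic reaction energy plus 18.1 kcal/mol, with a margin of 2.1 kcal/mol. That count is mostly of cycloadditions, though, and a whole class of any kind can lie outside its margin, often at about 15 kcal/mol. Narrowed to this class (160 counted steps) the median correction is +17.9 kcal/mol and four in five fall between +16.9 kcal/mol and +18.9 kcal/mol; this step's own correction lies inside that range. The class's own rule puts the reaction energy in free energy of a further step of the class at its electronic reaction energy plus 17.9 kcal/mol, margin 1.0 kcal/mol, the greatest distance from the median inside that range; at least four in five of the counted steps lie within it; the margins told here describe the correction's spread, not the reaction energy's accuracy. On this step the rule by the count of molecules gives -17.5 kcal/mol against -17.9 kcal/mol computed: 0.4 kcal/mol apart, inside the count's margin of 2.1 kcal/mol. By the class's median, -35.6 kcal/mol plus 17.9 kcal/mol, the estimate for this step is -17.7 kcal/mol: a gap of 0.2 kcal/mol to the computed -17.9 kcal/mol, inside the class's margin of 1.0 kcal/mol; on this step the class's rule is the closer of the two.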